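`c1cc(C2CCC2)c[n:8]c1.C[C:4](=[O:9])[O:1][OH:5]`

What sits on the reacting atoms? N8 is the nitrogen of a six-membered ring. A cyclobutyl group stands on the ring carbon two bonds away from N8. O5 carries H5 and is joined to O1. O1 is joined to C4. C4 carries a methyl group and a double bond to O9. I write the step down: `c1cc(C2CCC2)c[n:8]c1.C[C:4](=[O:9])[O:1][OH:5]>>c1cc(C2CCC2)c[n+:8]([O-:5])c1.C[C:4]([OH:9])=[O:1]`. The step drawn here, read from left to right, is an oxidation of a pyridine at nitrogen to its N-oxide by a peracid.

I commit to the bookkeeping. N8-O5 forms. H5-O9 forms. O5-H5 breaks. O5-O1 breaks. O1-C4 rises to a double bond. C4-O9 drops to a single bond.

Now the expectation from the structures alone. A blind forecaster pictured N8 attacking O5 along the O5-O1 axis. It pictured H5 sliding across to O9 in the same motion. It expected a single stage with no intermediate. It reasoned that the heavy atoms would lead and that the proton would finish its transfer in the descent. The forecaster concluded that N8-O5 would change before H5-O9. It reasoned that O5-O1 would have to stretch before N8 engaged. It expected a central transition state. It argued that a strongly exothermic step should have a moderate barrier.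

I leave the drawings now and go to the calculation. Here the level is B3LYP-D3(BJ)/def2-SVP in the gas phase, energies are told in electronic energy and a barrier is measured from the complex of the two partners, save where something else is named. Bond orders are Wiberg bond orders in the IAO basis.

The bonds to watch are N8-O5 and O5-O1. At 1% of the stretch of the path in which the bonds change, the electronic energy at B3LYP-D3(BJ)/def2-SVP in the gas phase is 18.6 kcal/mol above the complex of the two partners, with N8-O5 at 2.15 Å (bond order 0.12), H5-O9 at 1.77 Å (0.09), O5-H5 at 0.99 Å (0.75), O5-O1 at 1.53 Å (0.84).

Where does the transition state lie? The transition state is reached at 42% of the stretch of the path in which the bonds change. And O5-H5 at that point? At the transition state, O5-H5 is less advanced than N8-O5. What about O5-O1 there? At the transition state, O5-O1 is further along than O5-H5. Now its place by bond order. The blind forecast that the transition state would be central does not hold: the four forming and breaking bonds have made 29% of their change in bond order at the transition state, on average: by that measure (under 40% early, over 60% late) it is early; where it lies on the way, in per cent of the stretch, is another measure.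

How high is it? The calculation gives a 31.3 kcal/mol barrier at ωB97M-V/def2-TZVP//B3LYP-D3(BJ)/def2-SVP in the gas phase, in electronic energy, above the complex of the two partners. Beside that stands a 26.5 kcal/mol barrier at B3LYP-D3(BJ)/def2-SVP in the gas phase, in electronic energy, above the complex of the two partners. The blind forecast of 18.0 kcal/mol for the barrier in electronic energy above the complex of the two partners at B3LYP-D3(BJ)/def2-SVP in the gas phase turned out 8.5 kcal/mol too low.

Do the bonds change together or one after the other? The blind forecast that N8-O5 would change before H5-O9 along the path holds: along the path N8-O5 changes before H5-O9. I check the pair O5-O1 and H5-O9. Along the path O5-O1 changes before H5-O9. How far along the stretch does each of these two reach its midpoint? O5-O1 is half changed at 40% of the stretch of the path in which the bonds change. H5-O9 is half changed at 82% of that stretch.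

And the shape of the path? The blind forecast that the path would run in one stage holds: the path has a single stage.

I go to H5, between O5 and O9. At 99% of the stretch of the path in which the bonds change, the electronic energy at B3LYP-D3(BJ)/def2-SVP in the gas phase is 5.4 kcal/mol below the complex of the two partners, with N8-O5 at 1.37 Å (bond order 1.14), H5-O9 at 1.07 Å (0.63), O5-H5 at 1.48 Å (0.23), O5-O1 at 2.31 Å (0.02). The path goes on beyond the point at 99% of that stretch: the energy there is still 26.3 kcal/mol above the minimum at the product end of the path. The step comes to a reaction energy of -31.7 kcal/mol at B3LYP-D3(BJ)/def2-SVP in the gas phase, in electronic energy, between the minima at the two ends of the path.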